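Start with the two molecules as drawn. In `Fc1ccc([N:8]=[N+:4]=[N-:9])cc1` the fluorophenyl ring sits on N8, N4 stands in the middle of the azide chain with a positive formal charge, and N9 is the unsubstituted terminal atom with a negative one. In `C[C:5]#[C:1]c1ccccn1` the triple bond C5-C1 has a methyl group on C5 and a pyridyl ring on C1, attached through the ring carbon next to the pyridine nitrogen. The two carbons of the triple bond carry different groups, and the two ends of the azide differ as well.

How can these molecules combine? Each end of the azide has to bond to one carbon of the triple bond. Two bonds form, none breaks, and the reacting atoms make a ring of five atoms. There are two ways to pair the ends. In path 1, `Fc1ccc([N:8]=[N+:4]=[N-:9])cc1.C[C:5]#[C:1]c1ccccn1>>C[c:5]1[n:8](-c2ccc(F)cc2)[n:4][n:9][c:1]1-c1ccccn1`, N8-C5 and N9-C1 form, and the methyl group stands on the ring carbon beside the nitrogen with the fluorophenyl ring. In path 2, `Fc1ccc([N:8]=[N+:4]=[N-:9])cc1.C[C:5]#[C:1]c1ccccn1>>C[c:5]1[n:9][n:4][n:8](-c2ccc(F)cc2)[c:1]1-c1ccccn1`, N8-C1 and N9-C5 form, and the pyridyl ring takes that place while the methyl group stands next to N9.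

Which pairing should have the lower barrier? One would expect two considerations to matter. The forecaster reasoned that the pyridyl ring would pull density out of the triple bond and leave C5 as the electrophilic end. The forecaster reasoned that the methyl group would reinforce this polarization. The forecaster argued that N8 would donate toward C5 and that N9 would prefer C1. In path 2 the two aryl rings would have to sit on adjacent ring positions and twist already at the transition state. The forecaster expected that path 1 would have the lower barrier. The forecaster expected that the two preferences would reinforce each other and that the separation between the barriers would be clear.

Unless something else is named, an energy here is an electronic energy at ωB97M-V/def2-TZVP on geometries from B3LYP-D3(BJ)/def2-SVP in the gas phase and a barrier is counted from the separated molecules. On the two barriers, the blind forecast that path 1 would have the lower barrier does not hold: the barrier in electronic energy above the separated molecules at ωB97M-V/def2-TZVP//B3LYP-D3(BJ)/def2-SVP in the gas phase on path 2, 19.0 kcal/mol, is lower than that on path 1, 20.7 kcal/mol. The blind forecast of 2.5 kcal/mol for the gap by which path 1 would lie below the other, both barriers taken in electronic energy above the separated molecules at ωB97M-V/def2-TZVP//B3LYP-D3(BJ)/def2-SVP in the gas phase, came out 4.2 kcal/mol too large.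

What do the two transition states look like? Each path is followed here through the lengths of its two forming bonds and through how far these bonds have come. Bond orders are Wiberg bond orders in the IAO basis, at B3LYP-D3(BJ)/def2-SVP.

Take path 1. N9-C1 at the transition state of path 1, 2.18 Å, is shorter than N8-C5, 2.31 Å. As for the bond orders, N8-C5 has covered 18% of the way to its product bond order at the transition state of path 1, and N9-C1 has covered 22% of the way to its product bond order. N9-C1 and N8-C5 are about equally far along at the transition state of path 1.

Now path 2, where each end of the azide meets the other carbon. N8-C1 at the transition state of path 2, 2.27 Å, is longer than N9-C5, 2.08 Å. On the same scale, N8-C1 has covered 19% of the way to its product bond order at the transition state of path 2, and N9-C5 has covered 26% of the way to its product bond order.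

Where along the way do the two saddle points stand? The transition state is early in both paths.

What separates the two barriers in numbers? The barrier in electronic energy above the separated molecules at ωB97M-V/def2-TZVP//B3LYP-D3(BJ)/def2-SVP in the gas phase of path 1 lies 1.7 kcal/mol above that of path 2, and path 2 is favoured over path 1, of the paths computed.

What of the far side of each path, the two relaxed triazoles? The reaction energy in electronic energy between the separate, relaxed molecules of the two sides at ωB97M-V/def2-TZVP//B3LYP-D3(BJ)/def2-SVP in the gas phase on path 1, -75.2 kcal/mol, is lower than that on path 2, -71.4 kcal/mol.

One further pair of barriers remains. The barrier in electronic energy above the separated molecules at B3LYP-D3(BJ)/def2-SVP in the gas phase on path 2, 13.2 kcal/mol, is lower than that on path 1, 14.8 kcal/mol.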